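In `O=[C:6]=[C:3](Cl)Cl` the carbon C3 carries two chlorine atoms and is doubly bonded to C6, and C6 carries the oxygen. In `COC[C:4]#[C:1]C` the triple bond C1-C4 has a methyl group on C1 and a methoxymethyl group on C4. The two molecules combine as `O=[C:6]=[C:3](Cl)Cl.COC[C:4]#[C:1]C>>COC[C:4]1=[C:1](C)[C:6](=O)[C:3]1(Cl)Cl`. The step drawn here, read from left to right, is a [2+2] cycloaddition of a ketene with an alkyne to a cyclobutenone. Two bonds form, C3-C4 and C6-C1. C3-C6 drops to a single bond, and C1-C4 drops from a triple to a double bond. The product holds a four-membered ring: the carbon with the two chlorine atoms stands beside the carbon with the methoxymethyl group, and the carbonyl carbon stands beside the carbon with the methyl group.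

How high is the saddle point between the two sides, and how much energy does closing the ring release? How far do these two numbers differ from one level to another? The saddle point and the minima on both sides were optimised at B3LYP-D3(BJ)/def2-SVP, and each further level below is a single point on those structures. The level is B3LYP-D3(BJ)/def2-SVP in the gas phase, the energies are given in electronic energy and a barrier is counted from the separated molecules, unless something else is named. For this step the calculation gives a barrier that comes to 5.3 kcal/mol above the separated molecules, in electronic energy at B3LYP-D3(BJ)/def2-SVP in the gas phase. The formation of the ring comes with a -61.5 kcal/mol reaction energy between the separate, relaxed molecules of the two sides, in electronic energy at B3LYP-D3(BJ)/def2-SVP in the gas phase.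

The next three levels share one basis set, and the series opens with B3LYP/6-31G(d). Its single points yield a barrier that comes to 12.7 kcal/mol above the separated molecules, in electronic energy at B3LYP/6-31G(d)//B3LYP-D3(BJ)/def2-SVP in the gas phase. For the two sides of the step they yield a -56.2 kcal/mol reaction energy between the separate, relaxed molecules of the two sides, in electronic energy at B3LYP/6-31G(d)//B3LYP-D3(BJ)/def2-SVP in the gas phase. With B3LYP-D3(BJ)/def2-SVP as the reference, B3LYP/6-31G(d)//B3LYP-D3(BJ)/def2-SVP gives a barrier, counted from the separated molecules, that is 7.4 kcal/mol higher, in electronic energy in the gas phase.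

What does B3LYP-D3(BJ)/6-31G(d) give for the same step? The saddle point now stands at a barrier that comes to 3.9 kcal/mol above the separated molecules, in electronic energy at B3LYP-D3(BJ)/6-31G(d)//B3LYP-D3(BJ)/def2-SVP in the gas phase. The ring product comes with a -63.1 kcal/mol reaction energy between the separate, relaxed molecules of the two sides, in electronic energy at B3LYP-D3(BJ)/6-31G(d)//B3LYP-D3(BJ)/def2-SVP in the gas phase. With B3LYP-D3(BJ)/def2-SVP as the reference, B3LYP-D3(BJ)/6-31G(d)//B3LYP-D3(BJ)/def2-SVP gives a barrier, counted from the separated molecules, that is 1.4 kcal/mol lower, in electronic energy in the gas phase.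

Another functional on this basis set is M06-2X/6-31G(d). Here the step has a barrier that comes to 8.6 kcal/mol above the separated molecules, in electronic energy at M06-2X/6-31G(d)//B3LYP-D3(BJ)/def2-SVP in the gas phase. The two sides are separated by a -62.2 kcal/mol reaction energy between the separate, relaxed molecules of the two sides, in electronic energy at M06-2X/6-31G(d)//B3LYP-D3(BJ)/def2-SVP in the gas phase. With B3LYP-D3(BJ)/def2-SVP as the reference, M06-2X/6-31G(d)//B3LYP-D3(BJ)/def2-SVP gives a barrier, counted from the separated molecules, that is 3.3 kcal/mol higher, in electronic energy in the gas phase.

The series closes with ωB97X-D/def2-SVP, which returns to the basis set of the geometry. The saddle point there has a barrier that comes to 9.2 kcal/mol above the separated molecules, in electronic energy at ωB97X-D/def2-SVP//B3LYP-D3(BJ)/def2-SVP in the gas phase. The ring product comes with a -66.1 kcal/mol reaction energy between the separate, relaxed molecules of the two sides, in electronic energy at ωB97X-D/def2-SVP//B3LYP-D3(BJ)/def2-SVP in the gas phase. With B3LYP-D3(BJ)/def2-SVP as the reference, ωB97X-D/def2-SVP//B3LYP-D3(BJ)/def2-SVP gives a barrier, counted from the separated molecules, that is 3.9 kcal/mol higher, in electronic energy in the gas phase.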